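The forecaster had before it only the drawn reaction `[O:4]=[N:1][NH2:6].O=C[NH2:9]>>O=C[NH:9][N:1]([OH:4])[NH2:6]`, the list of bonds that change, and the level and medium of the calculation to come. It had no geometry, no energy and no bond order. What the drawing shows is an addition. The nitrogen N9 of `[NH2:9]C=O` bears the hydrogen H9, and in `[NH2:6][N:1]=[O:4]` the nitrogen N1 is doubly bonded to O4 and singly bonded to the amino nitrogen N6. In the product `[NH2:6][N:1]([OH:4])[NH:9]C=O` N1-N9 is a new bond, O4-H9 is a new bond, and N9-H9 is lost. For the naming used below, partner A is `[NH2:9]C=O`, which bears H9 and N9, and partner B is `[NH2:6][N:1]=[O:4]`, which bears N1, O4 and N6.

The forecaster pictured N9 attacking N1 while H9 passes to O4 in the same motion, through a ring made of N9, N1, O4 and H9. It reasoned that the hydrogen would have to move almost at right angles to the new nitrogen-nitrogen bond, so that overlap would be poor and the climb costly. The forecaster argued that the lone pair of N9 is shared with the carbonyl group, so that N9 should be a weak nucleophile. It thought that the amino group on N1 would push electron density into the nitroso unit and should make N1 harder to attack. Both points, the forecaster concluded, should put the barrier above that of the same addition to an unsubstituted nitroso group. The forecaster reasoned that a poor nucleophile and a weak new bond would delay the saddle point until bonding had gone a long way, and it expected a late transition state. It expected N1-N9 to be already fairly short there. The hydrogen, the forecaster thought, should sit closer to O4 than to N9.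

The geometry of the saddle point comes before any energy. Four of the named atoms form a ring there, and N6 stands outside it. For the heavy-atom contact the optimised structure has N1-N9 measuring 2.16 Å at the transition state, against N1-N9 measuring 1.39 Å at the product end of the path. On this distance, the blind forecast of 1.70 Å for N1-N9 at the transition state came out 0.46 Å too short. The hydrogen is the next thing to locate. The saddle point shows O4-H9 measuring 1.03 Å and N9-H9 measuring 1.70 Å. The forecast of 1.25 Å for O4-H9 came out 0.22 Å too long.

Lengths say where the atoms are; bond orders say how far each bond has changed. Here charges are IAO charges and bond orders are Wiberg bond orders in the IAO basis, at B3LYP-D3(BJ)/def2-SVP. By that count N1-N9 stands at 34% of its change in bond order at the transition state, while O4-H9 stands at 75% of its change in bond order. N9-H9 stands at 79% of its change in bond order. As to the sequence, along the path N1-N9 lags behind N9-H9, and along the path N9-H9 and O4-H9 change together. The imaginary mode, with a single imaginary frequency of 399i cm-1, can be asked about the same three bonds: of the stretching of the three forming and breaking bonds in the imaginary mode, N9-H9 makes up 82%. Over the whole set, on average the three forming and breaking bonds stand at 63% of their change in bond order at the transition state. Regarding the place of the saddle point on the path, the blind forecast that the transition state would be late holds: this is a late transition state.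

What remains is the height. As a convention, barriers are counted from the separated molecules; unless something else is named they are given in electronic energy, in the gas phase, at ωB97M-V/def2-TZVP//B3LYP-D3(BJ)/def2-SVP. At the level of the geometry the climb can be split between the two molecules: the 80.9 kcal/mol of electronic energy to distort partner A, the 13.1 kcal/mol of electronic energy to distort partner B and the electronic interaction energy of -45.9 kcal/mol between them add up to the barrier of 48.1 kcal/mol in electronic energy above the separated molecules at B3LYP-D3(BJ)/def2-SVP in the gas phase. Single points with two other functionals on the same geometries follow. The calculation yields a barrier of 55.7 kcal/mol in electronic energy above the separated molecules at M06-2X/def2-TZVP//B3LYP-D3(BJ)/def2-SVP in the gas phase. The last functional returns a barrier of 56.3 kcal/mol in electronic energy above the separated molecules at ωB97M-V/def2-TZVP//B3LYP-D3(BJ)/def2-SVP in the gas phase. Against that value, the blind forecast of 38.0 kcal/mol for the barrier in electronic energy above the separated molecules at ωB97M-V/def2-TZVP//B3LYP-D3(BJ)/def2-SVP in the gas phase came out 18.3 kcal/mol too low.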